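The bonds to be made and broken in `C[C:7]#[C:2]C.CCO[BH:6]OCC>>CCO[B:6](OCC)/[C:7](C)=[CH:2]/C` can be read off the labels: C7-B6 and C2-H6 form, and B6-H6 breaks. C7-C2 is drawn triple on the left and double on the right. Each of C7 and C2 carries a methyl group on both sides of the arrow, and B6 carries two ethoxy groups on both sides. In the product, B6 is attached to C7 and the former H6 is attached to C2. As drawn, from left to right, this step is a hydroboration of an alkyne by a free monomeric borane, boron and hydrogen adding to one side over four centres.

The saddle point of this step and the minima on both sides were optimised at B3LYP-D3(BJ)/def2-SVP in the gas phase, and each further level named here is a single point on those geometries. How high is the saddle point at the geometry's own level? What do the further levels give for the same structures? And how far does each barrier stand from the number at the geometry's own level?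

The level is B3LYP-D3(BJ)/def2-SVP in the gas phase and the energies are given in electronic energy, unless something else is named; a barrier is counted from the separated molecules. The calculation puts the saddle point at a barrier in electronic energy above the separated molecules at B3LYP-D3(BJ)/def2-SVP in the gas phase that comes to 31.0 kcal/mol. The next single point keeps the functional and changes the basis set. It yields a barrier in electronic energy above the separated molecules at B3LYP-D3(BJ)/6-31G(d)//B3LYP-D3(BJ)/def2-SVP in the gas phase that comes to 32.7 kcal/mol. The level after that keeps the original basis set and changes the functional. Here the step has a barrier in electronic energy above the separated molecules at PBE0-D3(BJ)/def2-SVP//B3LYP-D3(BJ)/def2-SVP in the gas phase that comes to 25.4 kcal/mol. Two levels remain, each with another functional and another basis set. One of them brings a barrier in electronic energy above the separated molecules at M06-2X/def2-TZVP//B3LYP-D3(BJ)/def2-SVP in the gas phase that comes to 34.6 kcal/mol. The last one brings a barrier in electronic energy above the separated molecules at ωB97X-D/def2-TZVP//B3LYP-D3(BJ)/def2-SVP in the gas phase that comes to 33.6 kcal/mol.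

What energy lies between the two sides of the arrow, taken in the same sequence of levels? The geometry's own level has a reaction energy in electronic energy between the separate, relaxed molecules of the two sides at B3LYP-D3(BJ)/def2-SVP in the gas phase that comes to -43.0 kcal/mol. The single point with the changed basis set has a reaction energy in electronic energy between the separate, relaxed molecules of the two sides at B3LYP-D3(BJ)/6-31G(d)//B3LYP-D3(BJ)/def2-SVP in the gas phase that comes to -42.8 kcal/mol. The single point with the changed functional has a reaction energy in electronic energy between the separate, relaxed molecules of the two sides at PBE0-D3(BJ)/def2-SVP//B3LYP-D3(BJ)/def2-SVP in the gas phase that comes to -47.1 kcal/mol. The remaining pair has a reaction energy in electronic energy between the separate, relaxed molecules of the two sides at M06-2X/def2-TZVP//B3LYP-D3(BJ)/def2-SVP in the gas phase that comes to -37.6 kcal/mol and a reaction energy in electronic energy between the separate, relaxed molecules of the two sides at ωB97X-D/def2-TZVP//B3LYP-D3(BJ)/def2-SVP in the gas phase that comes to -40.6 kcal/mol.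

The last question concerns the barrier again, level by level, measured against the geometry's own level. For the single point that keeps the functional, in electronic energy in the gas phase, the change from B3LYP-D3(BJ)/def2-SVP to B3LYP-D3(BJ)/6-31G(d)//B3LYP-D3(BJ)/def2-SVP raises the barrier, counted from the separated molecules, by 1.7 kcal/mol. For the single point that keeps the basis set, in electronic energy in the gas phase, the change from B3LYP-D3(BJ)/def2-SVP to PBE0-D3(BJ)/def2-SVP//B3LYP-D3(BJ)/def2-SVP lowers the barrier, counted from the separated molecules, by 5.6 kcal/mol. For the remaining pair, in electronic energy in the gas phase, the change from B3LYP-D3(BJ)/def2-SVP to M06-2X/def2-TZVP//B3LYP-D3(BJ)/def2-SVP raises the barrier, counted from the separated molecules, by 3.6 kcal/mol, and in electronic energy in the gas phase, the change from B3LYP-D3(BJ)/def2-SVP to ωB97X-D/def2-TZVP//B3LYP-D3(BJ)/def2-SVP raises the barrier, counted from the separated molecules, by 2.6 kcal/mol.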